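Here is the step as drawn: `c1(C2=C(c3ccc(c(OC[CH:2]=[CH2:1])[c:6]3)OC)C(=O)OC2=O)cc(OC)c(c(OC)c1)OC>>c1(cc(c(OC)c(OC)c1)OC)C1C(OC(C=1c1ccc(c2OC[CH:2][CH2:1][c:6]12)OC)=O)=O`. C6 is the ring carbon with the open valence. One ring neighbour of C6 bears the allyloxy group, whose terminal methylene is C1 and whose inner alkene carbon is C2. The other ring neighbour of C6 bears the anhydride ring.

The change drawn is an attack of an aryl radical on an allyl group that closes a six-membered ring.

Which bonds change? C1-C6 forms, and C1-C2 becomes single. The product carries its open valence on C2.

What should the forming bond and the barrier look like? The forecaster reasoned that an aryl radical is very reactive. It expected a strong sigma bond to replace a pi bond in a strongly exothermic step. That should give an early transition state with a long forming bond and little distortion of the alkene. The forecaster argued that the short tether would add a cost, since the oxygen and methylene chain must bend for the radical orbital to reach C1. It thought the allyl group would also need to rotate, at a further slight cost to the barrier.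

How long is the forming bond? The calculation finds C1-C6 at 2.34 Å at the saddle point. The forecast of 2.30 Å for C1-C6 came out 0.04 Å too short. The new bond itself comes to C1-C6 at 1.51 Å at the end of the path. For the alkene bond, the optimised structures give C1-C2 of length 1.32 Å in the path's first minimum, C1-C2 at 1.34 Å at the saddle and C1-C2 at 1.48 Å at the path's end.

What is the barrier? Barriers count from the reactant-side minimum, in gas-phase electronic energy. Both energies and geometries were taken from OrbMol v2, which is a neural network potential. The calculation finds a barrier of 8.3 kcal/mol. The blind forecast of 8.0 kcal/mol for the barrier turned out 0.3 kcal/mol too low. The barrier is that of a single starting conformer.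

Where does the step stand in energy? For the whole step there is a reaction energy of -36.0 kcal/mol, between the two end minima. The potential imitates ωB97M-V in def2-TZVPD.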